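In `C1CCC([NH2+:7][BH3-:8])C1.C[N:1]=[CH2:3]>>C1CCC([NH:7][BH2:8])C1.C[NH:1][CH3:3]`, the bonds to be made are H7-N1 and H8-C3, and the bonds to be broken are H7-N7 and B8-H8. As drawn, from left to right, this step is a transfer of two hydrogens from an amine borane to an imine. The amine borane is `[BH3-:8][NH2+:7]C1CCCC1`. Its nitrogen, N7, carries a cyclopentyl ring, the bond to boron B8 and two hydrogens, one of them H7, and it bears a formal positive charge. Its boron, B8, carries three hydrogens, one of them H8, and bears a formal negative charge. The imine is `[CH2:3]=[N:1]C`, a neutral molecule in which N1 carries a methyl group and is double-bonded to C3, a methylene end. H7 and H8 stand on neighbouring atoms, N7 and B8, and the atoms that receive them, N1 and C3, are neighbours too. C3-N1 drops to a single bond. In the products, `[BH2:8][NH:7]C1CCCC1` and `C[NH:1][CH3:3]`, N7 bears one hydrogen and B8 two, with neither atom formally charged, while N1 bears the former H7 and C3, with the former H8, is a methyl group.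

In this class two molecules meet at the saddle point; its barriers here are measured from the separated molecules, at B3LYP-D3(BJ)/def2-SVP, gas phase, on that level's own geometries and harmonic frequencies. Zero-point energy is what a molecule's vibrations keep at absolute zero; a barrier takes in its change from starting point to saddle point. The electronic barrier of this step, 5.2 kcal/mol, becomes 3.4 kcal/mol with zero-point energy: the correction amounts to -1.8 kcal/mol. Counted over 113 of the class's steps, the correction has a median of -1.4 kcal/mol; the middle four fifths reach from -1.9 kcal/mol to -0.8 kcal/mol; the step told here lies inside that range. Expect a further step's barrier with zero-point energy to be its electronic barrier less 1.4 kcal/mol, with a margin of 0.6 kcal/mol, as in at least four of five counted steps of the class. 5.2 kcal/mol less 1.4 kcal/mol leaves 3.8 kcal/mol; computed: 3.4 kcal/mol; the gap, 0.4 kcal/mol, lies inside the margin. B3LYP-D3(BJ)/def2-SVP puts this step's electronic barrier too low: on the same geometries ωB97M-V/def2-TZVP gives 13.4 kcal/mol.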